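The question is how high the barrier of this step lies, how long the new bond is at the saddle point, and where on the path that saddle point stands. The forecaster could see the structures, the bonds that change, the level, the medium and what was asked, and it could see no number of the calculation.

The reaction as drawn is `c1ccc(-c2cc[c:4]([N:7]=[N+:1]=[N-:9])[n:6]c2)cc1>>c1ccc(-c2cc[c:4]3[n:7][n:1][n:9][n:6]3c2)cc1`. The step drawn here, read from left to right, is an azide-tetrazole ring closure.

On the left a pyridine ring carries a phenyl group and an azide chain. The chain runs from C4 through N7 and N1 to the terminal N9, and N6 is the ring nitrogen bonded to C4. The phenyl group stands on the ring carbon para to C4 and meta to N6. On the right N9 is bonded to N6. The new bond N6-N9 closes a ring, and no bond is drawn as breaking. The product has a six-membered ring fused to a five-membered ring of four nitrogens and one carbon.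

The forecaster reasoned that the chain would have to point toward N6 and bend away from its near-linear shape. It argued that this bending would be the main cost in the barrier, together with the temporary loss of the lone pair on N6. The forecaster thought that the ring system gained in the product should temper the barrier. The forecaster judged that the phenyl group would lower the nucleophilicity of N6 slightly and would raise the barrier only marginally. From these costs the forecaster guessed one value for the barrier. The forecaster expected the new bond to be still long at the saddle point, since the ring would only form once the bond was largely made. It guessed a length about midway between the nonbonded approach in the reactant and the final ring bond. The forecaster concluded that the transition state would be central.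

Now to the calculation. Barriers are counted from the minimum at the reactant end of the path; unless something else is named they are given in electronic energy, in the gas phase, at ωB97M-V/def2-TZVP//B3LYP-D3(BJ)/def2-SVP. The path has a single stage.

What does a surrounding medium do to the climb? Going from the gas phase to a conductor-like polarizable continuum model of acetonitrile at B3LYP-D3(BJ)/def2-SVP, in electronic energy, lowers the barrier, counted from the reactant at its lowest located minimum, by 1.4 kcal/mol. With the second model of that medium, going from the gas phase to the SMD (solvation model based on density) continuum model of acetonitrile at B3LYP-D3(BJ)/def2-SVP, in electronic energy, lowers the barrier, counted from the reactant at its lowest located minimum, by 2.2 kcal/mol. Turning to the other medium, going from the gas phase to a conductor-like polarizable continuum model of toluene at B3LYP-D3(BJ)/def2-SVP, in electronic energy, moves the barrier, counted from the reactant at its lowest located minimum, by 0.7 kcal/mol, which counts as about the same. In its second model, going from the gas phase to the SMD (solvation model based on density) continuum model of toluene at B3LYP-D3(BJ)/def2-SVP, in electronic energy, lowers the barrier, counted from the reactant at its lowest located minimum, by 1.4 kcal/mol.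

For the height itself, keeping the structures of the saddle point and of the minima on both sides as B3LYP-D3(BJ)/def2-SVP gave them, the barrier in electronic energy above the minimum at the reactant end of the path in the gas phase is 20.6 kcal/mol at B3LYP-D3(BJ)/def2-SVP, 21.2 kcal/mol at M06-2X/6-31G(d), 20.8 kcal/mol at PBE0-D3(BJ)/def2-SVP, 20.0 kcal/mol at PBE0-D3(BJ)/def2-TZVP and 20.1 kcal/mol at ωB97M-V/def2-TZVP. The blind forecast of 19.0 kcal/mol for the barrier in electronic energy above the minimum at the reactant end of the path at ωB97M-V/def2-TZVP//B3LYP-D3(BJ)/def2-SVP in the gas phase lies 1.1 kcal/mol under the calculated value and counts as a hit. The closure comes with a reaction energy of -4.4 kcal/mol in electronic energy between the minima at the two ends of the path at ωB97M-V/def2-TZVP//B3LYP-D3(BJ)/def2-SVP in the gas phase.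

Next comes the geometry of the saddle point. For the new bond the optimised structure has N6-N9 at 1.98 Å at the transition state. The forecast of 1.95 Å for N6-N9 is 0.03 Å shorter than the calculated value and counts as a hit. The closed ring has N6-N9 at 1.35 Å at the product end of the path.

By bond order is meant the Wiberg bond order in the IAO basis, by charge the IAO charge, at B3LYP-D3(BJ)/def2-SVP. The calculation assigns a charge of -0.31 e on N6 at the reactant end of the path and a charge of -0.18 e on N6 at the transition state. For the other end of the new bond it assigns a charge of -0.13 e on N9 at the reactant end of the path and a charge of -0.07 e on N9 at the transition state.

How far have the bonds come? The saddle point shows N6-N9 with a bond order of 0.45, C4-N7 with a bond order of 1.18 and N1-N9 with a bond order of 2.09. Measured along the whole change, N6-N9 stands at 37% of its change in bond order. As for the position of the saddle point on the path, the blind forecast that the transition state would be central does not hold: the saddle point is early.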